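`COCC[N:4]1[C:1](=O)[N:5](CCOC)[C:6]1=O`

A: Let us start from the drawing. The reactant is a four-membered ring of alternating nitrogen and carbonyl carbon atoms. N4 and N5 each carry a methoxyethyl group, and each is bonded to both C1 and C6. The step is `COCC[N:4]1[C:1](=O)[N:5](CCOC)[C:6]1=O>>COCC[N:4]=[C:1]=O.COCC[N:5]=[C:6]=O`.

B: What happens to that ring?

A: The step drawn here, read from left to right, is an uncatalysed gas-phase cycloreversion of an isocyanate dimer (a 1,3-diazetidine-2,4-dione).

A: N4-C6 and C1-N5 break, while N4-C1 and N5-C6 rise to double bonds. Each carbonyl carbon keeps its oxygen.

B: What would one expect from the structures alone?

A: The forecaster reasoned that the closed ring pays for amide units whose nitrogens align poorly with both carbonyls, a mistaken premise, since such a ring, though strained, is nearly flat and lets each nitrogen lone pair overlap with both. It argued that two sigma bonds are exchanged for two pi bonds at a net loss in bond energy. The forecaster expected the open products to lie above the closed dimer in electronic energy. The forecaster pictured one ring bond stretching ahead of the other in a single event. The forecaster judged the methoxyethyl groups to be ordinary alkyl groups that should leave the barrier near that of a plain alkyl dimer. The barrier was expected to stand above the reaction energy.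

B: How high is the saddle point?

A: Unless something else is named, an energy here is an electronic energy at ωB97M-V/def2-TZVP on geometries from B3LYP-D3(BJ)/def2-SVP in the gas phase, and a barrier is counted from the reactant at its lowest located minimum. The calculation arrives at a barrier of 39.2 kcal/mol in electronic energy above the reactant at its lowest located minimum at ωB97M-V/def2-TZVP//B3LYP-D3(BJ)/def2-SVP in the gas phase. The blind forecast of 36.0 kcal/mol for the barrier in electronic energy above the reactant at its lowest located minimum at ωB97M-V/def2-TZVP//B3LYP-D3(BJ)/def2-SVP in the gas phase came out 3.2 kcal/mol too low.

B: That is the bare electronic energy. Zero-point energy next?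

A: With it the count is a barrier of 37.0 kcal/mol in electronic energy with zero-point energy above the reactant at its lowest located minimum at ωB97M-V/def2-TZVP//B3LYP-D3(BJ)/def2-SVP in the gas phase.

B: And the enthalpy?

A: The enthalpy of activation is the enthalpy difference between saddle point and reactant, which is the electronic difference plus the zero-point and thermal terms. Here it comes to a barrier of 37.3 kcal/mol in enthalpy above the reactant at its lowest located minimum at ωB97M-V/def2-TZVP//B3LYP-D3(BJ)/def2-SVP in the gas phase. Free energy brings a barrier of 36.6 kcal/mol in free energy (harmonic, 1 atm) above the reactant at its lowest located minimum at ωB97M-V/def2-TZVP//B3LYP-D3(BJ)/def2-SVP in the gas phase.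

B: What of the low modes and the standard state?

A: Treating the low modes separately yields a barrier of 36.6 kcal/mol in free energy (low modes after Grimme, 1 atm) above the reactant at its lowest located minimum at ωB97M-V/def2-TZVP//B3LYP-D3(BJ)/def2-SVP in the gas phase. Changing the standard state yields a barrier of 36.6 kcal/mol in free energy (harmonic, 1 M) above the reactant at its lowest located minimum at ωB97M-V/def2-TZVP//B3LYP-D3(BJ)/def2-SVP in the gas phase. Changing both yields a barrier of 36.6 kcal/mol in free energy (low modes after Grimme, 1 M) above the reactant at its lowest located minimum at ωB97M-V/def2-TZVP//B3LYP-D3(BJ)/def2-SVP in the gas phase.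

B: Is there another place to start the count?

A: The minimum at the reactant end of the path is a starting point of its own. From there the climb is a barrier of 38.8 kcal/mol in electronic energy above the minimum at the reactant end of the path at ωB97M-V/def2-TZVP//B3LYP-D3(BJ)/def2-SVP in the gas phase.

B: Where does the step lead?

A: The step ends with a reaction energy of 12.0 kcal/mol in electronic energy between the minima at the two ends of the path at ωB97M-V/def2-TZVP//B3LYP-D3(BJ)/def2-SVP in the gas phase. Beside it stands a reaction energy of 10.3 kcal/mol in electronic energy between the minima at the two ends of the path at B3LYP-D3(BJ)/def2-SVP in the gas phase. Then comes a reaction energy of 15.5 kcal/mol in electronic energy between the separate, relaxed molecules of the two sides at ωB97M-V/def2-TZVP//B3LYP-D3(BJ)/def2-SVP in the gas phase. The blind forecast of 12.0 kcal/mol for the reaction energy in electronic energy between the separate, relaxed molecules of the two sides at ωB97M-V/def2-TZVP//B3LYP-D3(BJ)/def2-SVP in the gas phase came out 3.5 kcal/mol too low.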